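`C[Si](C)(C)O/[C:2]([C:5](C)=[O:4])=[C:8](\C)[CH3:9]`

On the drawn structure, C2 bears the trimethylsilyloxy group and is bonded to the carbonyl carbon C5, which carries a methyl group and the oxygen O4. C2 is double-bonded to C8, and C8 carries two methyl groups, one of which contains C9. The reaction as drawn is `C[Si](C)(C)O/[C:2]([C:5](C)=[O:4])=[C:8](\C)[CH3:9]>>C[Si](C)(C)O/[C:2](=[C:5](\C)[OH:4])[C:8](C)=[CH2:9]`. The step drawn here, read from left to right, is a [1,5] sigmatropic shift of hydrogen from a methyl group, cis to the carbonyl group, to the oxygen of an enone or enal, giving a dienol.

The drawing fixes the bookkeeping. H9 leaves C9 and arrives on O4, so the H9-C9 bond breaks and the H9-O4 bond forms. C9-C8 and C2-C5 each rise to a double bond, while C8-C2 and C5-O4 each drop to a single bond.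

The forecaster reasoned that a carbonyl group and a carbon-hydrogen bond should be worth more than a carbon-carbon double bond and an oxygen-hydrogen bond, so the product should lie above the reactant. The forecaster expected conjugation through the dienol and donation from the silyloxy group to soften that penalty. For the saddle point, the forecaster reasoned that the transfer would demand bending of the hydrogen and partial loss of the carbonyl double bond. It thought that a product lying above the reactant should raise the forward barrier.

As for the energies, unless something else is named, barriers are counted from the reactant at its lowest located minimum and given in electronic energy, in the gas phase, at ωB97M-V/def2-TZVP//B3LYP-D3(BJ)/def2-SVP. The calculation finds a 31.1 kcal/mol barrier at ωB97M-V/def2-TZVP//B3LYP-D3(BJ)/def2-SVP in the gas phase, in electronic energy, above the reactant at its lowest located minimum. The blind forecast of 37.0 kcal/mol for the barrier in electronic energy above the reactant at its lowest located minimum at ωB97M-V/def2-TZVP//B3LYP-D3(BJ)/def2-SVP in the gas phase came out 5.9 kcal/mol too high.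

That figure is only one way of quoting the same saddle point. Zero-point energy comes next, giving a 28.2 kcal/mol barrier at ωB97M-V/def2-TZVP//B3LYP-D3(BJ)/def2-SVP in the gas phase, in electronic energy with zero-point energy, above the reactant at its lowest located minimum. Enthalpy then brings a 27.6 kcal/mol barrier at ωB97M-V/def2-TZVP//B3LYP-D3(BJ)/def2-SVP in the gas phase, in enthalpy, above the reactant at its lowest located minimum. The harmonic free energy appears as a 29.2 kcal/mol barrier at ωB97M-V/def2-TZVP//B3LYP-D3(BJ)/def2-SVP in the gas phase, in free energy (harmonic, 1 atm), above the reactant at its lowest located minimum. Treating the low modes after Grimme gives a 28.9 kcal/mol barrier at ωB97M-V/def2-TZVP//B3LYP-D3(BJ)/def2-SVP in the gas phase, in free energy (low modes after Grimme, 1 atm), above the reactant at its lowest located minimum.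

The standard state of a free energy for a dissolved species names the concentration or pressure at which each species is taken to be present. On the molar standard state, the harmonic treatment gives a 29.2 kcal/mol barrier at ωB97M-V/def2-TZVP//B3LYP-D3(BJ)/def2-SVP in the gas phase, in free energy (harmonic, 1 M), above the reactant at its lowest located minimum. The low-mode treatment on that same state gives a 28.9 kcal/mol barrier at ωB97M-V/def2-TZVP//B3LYP-D3(BJ)/def2-SVP in the gas phase, in free energy (low modes after Grimme, 1 M), above the reactant at its lowest located minimum.

The step leads to the dienol `C=C(C)/C(O[Si](C)(C)C)=C(/C)O`. The path shows a reaction energy of 13.3 kcal/mol at B3LYP-D3(BJ)/def2-SVP in the gas phase, in electronic energy, between the minima at the two ends of the path. The path also shows a reaction energy of 11.8 kcal/mol at ωB97M-V/def2-TZVP//B3LYP-D3(BJ)/def2-SVP in the gas phase, in electronic energy, between the minima at the two ends of the path. The two species show a reaction energy of 12.0 kcal/mol at ωB97M-V/def2-TZVP//B3LYP-D3(BJ)/def2-SVP in the gas phase, in electronic energy, between the reactant and the product, each at its lowest located minimum. The blind forecast of 8.0 kcal/mol for the reaction energy in electronic energy between the reactant and the product, each at its lowest located minimum at ωB97M-V/def2-TZVP//B3LYP-D3(BJ)/def2-SVP in the gas phase came out 4.0 kcal/mol too low.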